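What can be read off before any number is trusted? Both members, `[CH2:1]=[CH:9][C@@H:7]([O:4][C:3](=[CH2:6])C)C(N)=O` and `[CH2:1]=[CH:9][C@@H:7]([O:4][C:3](=[CH2:6])C)C(=O)NC`, carry the same reacting frame. O4 links C3, which bears a methyl group and the methylene end C6, to C7, which bears the vinyl unit C9-C1 and an amide group. In the reaction `C[C:3]([O:4][C@@H:7](C(N)=O)[CH:9]=[CH2:1])=[CH2:6]>>C[C:3](=[O:4])[CH2:6][CH2:1]/[CH:9]=[CH:7]\C(N)=O`, C6-C1 forms and O4-C7 breaks, while C3-O4 and C7-C9 each rise to a double bond and C6-C3 and C9-C1 each drop to a single bond. The reacting atoms form a ring of six atoms, a chair, with the amide carbonyl group s-cis to the forming C7-C9 double bond in both members. C7 loses a bond, and the amide group sits on it. The one change lies inside that group: the carbamoyl member has an unsubstituted amide nitrogen, and the methylcarbamoyl member has a methyl group on that nitrogen, two bonds away from C7 and outside the ring.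

Should so remote a change matter at all? The forecaster reasoned that a methyl on nitrogen would make the amide very slightly more electron-rich. It reasoned that the amide would then withdraw a shade less from C7, and that this should ease the barrier slightly. The forecaster judged the extra methyl too remote from the chair to matter in any other way. The forecaster expected the two barriers to be practically indistinguishable, with the methylated amide marginally lower.

Barriers are counted from the reactant at its lowest located minimum; unless something else is named they are given in electronic energy, in the gas phase, at ωB97M-V/def2-TZVP//B3LYP-D3(BJ)/def2-SVP. The blind forecast that the two barriers would come out about the same does not hold: the barrier in electronic energy above the reactant at its lowest located minimum at ωB97M-V/def2-TZVP//B3LYP-D3(BJ)/def2-SVP in the gas phase for the methylcarbamoyl member, 33.7 kcal/mol, is higher than that for the carbamoyl member, 32.6 kcal/mol. On the width of the gap, the blind forecast of 0.3 kcal/mol for the gap between the two barriers in electronic energy above the reactant at its lowest located minimum at ωB97M-V/def2-TZVP//B3LYP-D3(BJ)/def2-SVP in the gas phase came out 0.8 kcal/mol too small. Taken member against member, the barrier in electronic energy above the reactant at its lowest located minimum at ωB97M-V/def2-TZVP//B3LYP-D3(BJ)/def2-SVP in the gas phase of the methylcarbamoyl member lies 1.1 kcal/mol above that of the carbamoyl member.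

What has to be known next is what each transition state looks like. For that comparison, the charges are IAO charges and the bond orders are of Wiberg's kind, in the IAO basis, at B3LYP-D3(BJ)/def2-SVP. The varied group stands on C7. The bond to ask about next is O4-C7, and then C6-C1. How far has each come in the carbamoyl member? At the transition state of the carbamoyl member, C6-C1 is less advanced than O4-C7. And with the methyl on nitrogen? At the transition state of the methylcarbamoyl member, C6-C1 is less advanced than O4-C7. Where along the path do the two members stand? The transition state is early in both members.

A sceptic still wants the details: has the extra methyl shifted the share of bond change in C6-C1 or O4-C7, or the charges on the reacting atoms? The two members are about the same in the share of its change in bond order that C6-C1 has made, the share of its change in bond order that O4-C7 has made, the charge on C6, the charge on O4, the charge on C7 and the charge on C1, all at the transition state.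

Where does each step end? The reaction energy in electronic energy between the separate, relaxed molecules of the two sides at ωB97M-V/def2-TZVP//B3LYP-D3(BJ)/def2-SVP in the gas phase for the carbamoyl member, -22.3 kcal/mol, is lower than that for the methylcarbamoyl member, -20.8 kcal/mol.

One question remains: how do the barriers look at the level of the geometries themselves? The barrier in electronic energy above the reactant at its lowest located minimum at B3LYP-D3(BJ)/def2-SVP in the gas phase for the methylcarbamoyl member, 26.9 kcal/mol, is higher than that for the carbamoyl member, 25.4 kcal/mol.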